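`O=[S:2]1(=O)[CH2:3][CH:6]=[CH:5][C@@H:1]1c1ccco1>>O=[S:2]=O.c1coc(/[CH:1]=[CH:5]\[CH:6]=[CH2:3])c1`

`O=[S:2]1(=O)[CH2:3][CH:6]=[CH:5][C@@H:1]1c1cccc(F)c1>>O=[S:2]=O.Fc1cccc(/[CH:1]=[CH:5]\[CH:6]=[CH2:3])c1`

One class holds both reactions shown: taken from left to right as drawn, either one is a cheletropic loss of sulfur dioxide from a 3-sulfolene to a diene.

Both the 2-furyl member and the 3-fluorophenyl member have one molecule on the left-hand side, a five-membered ring of one sulfur and four carbon atoms, and two molecules on the right-hand side. In the ring, S2 is bonded to C3 and to C1, and the chain C3, C6, C5, C1 closes the ring, with the double bond drawn between C6 and C5. On the right-hand side of each reaction stands sulfur dioxide, which holds S2 and its two oxygens, beside an open-chain diene built from C1, C5, C6 and C3. The bonds C3-S2 and C1-S2 are gone. C3-C6 and C5-C1 each rise to a double bond, and C6-C5 drops to a single bond. The one group that is changed is the substituent on C1: a furan ring in the 2-furyl member, a fluorinated benzene ring in the 3-fluorophenyl member. On the left-hand side this group stands on C1, an atom whose bond to S2 breaks; on the right-hand side it stands on the same atom, at one end of the diene, on the new double bond C5-C1.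

One definition serves both members: right-hand side less left-hand side, taken between the separate, relaxed molecules of the two sides; the reaction energies compared are electronic ones, for the gas phase; at neither level is a structure relaxed again: reactants and products stand as optimised at B3LYP-D3(BJ)/def2-SVP; lower means more negative or less positive, and a lower member is named only where the two differ by more than 1.0 kcal/mol.

At B3LYP/def2-SVP the 2-furyl member shows a reaction energy of -7.2 kcal/mol, the 3-fluorophenyl member one of -2.4 kcal/mol; the difference comes to 4.8 kcal/mol, and the lower value belongs to the 2-furyl member.

The 2-furyl member has a reaction energy of 1.3 kcal/mol at B3LYP-D3(BJ)/def2-SVP, the 3-fluorophenyl member one of 6.3 kcal/mol; the 2-furyl member's reaction energy is the lower of the two, by 5.0 kcal/mol.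

Subtracting the 2-furyl member's reaction energy from the 3-fluorophenyl member's gives the energy of a formal exchange: the 3-fluorophenyl member's reaction forwards, the 2-furyl member's backwards.

The step from B3LYP/def2-SVP to B3LYP-D3(BJ)/def2-SVP changes the reaction energy of the 2-furyl member by +8.5 kcal/mol and that of the 3-fluorophenyl member by +8.7 kcal/mol; that takes the difference from +4.8 kcal/mol to +5.0 kcal/mol: a change of 0.2 kcal/mol.

For 397 pairs from 293 reactions of the class, one reaction energy shifts by 7.8 kcal/mol and a pair's difference by 0.3 kcal/mol (median sizes); in eight pairs out of ten the difference changes by 0.9 kcal/mol at most; for the 300 pairs that can be ranked at B3LYP/def2-SVP, the ranking at B3LYP-D3(BJ)/def2-SVP is the same in 284, reversed in none and too close to call in 16; this pair is part of that count.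

Given a further pair from this class, the difference at B3LYP-D3(BJ)/def2-SVP can be put equal to the one at B3LYP/def2-SVP, a rule that is off by 0.9 kcal/mol or less eight times out of ten; of the 300 ranked pairs the ranking survives in 284; the 0.3 kcal/mol of a difference compares with 7.8 kcal/mol for a reaction energy on its own: at least double; the 0.9 kcal/mol reflects how the differences scatter, not how accurate either level is.

Held against that rule, this pair's difference changes by 0.2 kcal/mol, within the rule's 0.9 kcal/mol; at B3LYP/def2-SVP as at B3LYP-D3(BJ)/def2-SVP, the lower reaction energy belongs to the 2-furyl member.

How often such an estimate holds was counted on some computed cases of the class; for further cases it may hold less often.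

On the same geometries the more reliable ωB97M-V/def2-TZVP gives reaction energies of +12.8 kcal/mol for the 2-furyl member and +15.9 kcal/mol for the 3-fluorophenyl member.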